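`Br[C:5]#[N+:7][O-:3].CCS(=O)(=O)[C:9]#[N:2]>>CCS(=O)(=O)[c:9]1[o:3][n:7][c:5](Br)[n:2]1`

`[CH:5]#[N+:7][O-:3].CCS(=O)(=O)[C:9]#[N:2]>>CCS(=O)(=O)[c:9]1[o:3][n:7][cH:5][n:2]1`

The two reactions shown share their class: either one, taken from left to right as drawn, is a 1,3-dipolar cycloaddition of a nitrile oxide to a cyano group.

The bromo member and the hydrogen member have one partner in common on the left-hand side: a cyano group, C9 triply bonded to N2, with an ethylsulfonyl group on C9. The other partner in each is a nitrile oxide, a chain C5, N7, O3 in which C5 is triply bonded to N7, N7 carries a formal positive charge and O3 a formal negative charge. The right-hand side of each member holds one molecule, with a ring of five atoms running C9, O3, N7, C5, N2 and back to C9, and no formal charges. Two bonds are new on that side: C5-N2 forms between the carbon of the nitrile oxide and the nitrogen of the cyano group, and O3-C9 forms between the oxygen of the nitrile oxide and the carbon of the cyano group. No pair of atoms bonded on the left-hand side is unbonded on the right-hand side; the triple bonds C5-N7 and N2-C9 are double bonds in the ring as drawn. The one group that is changed sits on C5: a bromine atom in the bromo member, a hydrogen atom in the hydrogen member. On the left-hand side it stands on the carbon of the nitrile oxide, on the right-hand side on the ring carbon between N7 and N2, and on each side that carbon is an atom whose bonds change.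

The level B3LYP-D3(BJ)/def2-SVP and electronic energy are common to the four reaction energies; right-hand side less left-hand side, taken between the separate, relaxed molecules of the two sides: that is either member's reaction energy; a difference of 1.0 kcal/mol or less is too close to call; above that, the lower reaction energy is the more negative or less positive one; structures are not part of the comparison: reactants and products are the gas-phase ones in both media.

In the gas phase the bromo member shows a reaction energy of -62.2 kcal/mol, the hydrogen member one of -58.1 kcal/mol; the bromo member's reaction energy is the lower of the two, by 4.1 kcal/mol.

In a conductor-like polarizable continuum model of toluene the reaction energy of the bromo member is -60.6 kcal/mol and that of the hydrogen member -56.5 kcal/mol, so that the bromo member lies 4.1 kcal/mol lower.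

The difference, the hydrogen member's reaction energy less the bromo member's, is what a formal exchange would cost or give: the hydrogen member's reaction forwards together with the bromo member's backwards.

The step from the gas phase to the conductor-like model of toluene changes the reaction energy of the bromo member by +1.6 kcal/mol and that of the hydrogen member by +1.6 kcal/mol; the difference is +4.1 kcal/mol both times: unchanged to the tenth.

In this class, where 60 pairs of 45 reactions are counted, signs aside, the median is 1.9 kcal/mol for a reaction energy's shift and 0.4 kcal/mol for a difference's change, and 0.6 kcal/mol bounds the change in eight pairs out of ten; 39 pairs can be ranked in the gas phase, and in the conductor-like model of toluene the ranking is unchanged in 37, reversed in none and lost, as too close, in 2; this pair is part of that count.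

Looking ahead to the next pair of this class, estimate the difference in the conductor-like model of toluene by the one in the gas phase; eight times out of ten the two lie within 0.6 kcal/mol; the ranking is kept in 37 of 39 ranked pairs; for a single reaction energy the median shift is 1.9 kcal/mol, two times the difference's 0.4 kcal/mol or more; the counts compare one setting with the other and give no verdict on the continuum model.

In this pair the difference is the same to the tenth at both settings, within the rule's 0.6 kcal/mol; the ranking is the same both times: the bromo member lies lower in the gas phase and in the conductor-like model of toluene.

How often such an estimate holds was counted on some computed cases of the class; for further cases it may hold less often.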